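Start at the reactant end of the path and trust only what the drawing holds. The reaction as drawn is `COC(=O)[C:5]1=[CH:8][C@H:3]2[C:2](=O)[O:1][C@@H:9]1[C:4](C1CC1)=[CH:6]2>>COC(=O)[c:5]1[cH:8][cH:3][cH:6][c:4](C2CC2)[cH:9]1.O=[C:2]=[O:1]`. As drawn, from left to right, this step is a retro-Diels-Alder loss of carbon dioxide from the bicyclic adduct of a 2-pyrone and an alkyne.

What does the reactant actually contain? Six carbons form one ring: C3, C8, C5, C9, C4 and C6, in that sequence. C3 and C9 stand opposite each other in this ring, each with one hydrogen, and a bridge of two atoms, C2 and O1, joins them. Going round through C8 and C5, that bridge closes a second six-membered ring: C3, C2, O1, C9, C5, C8. C2 also carries a carbonyl oxygen. C5 bears the ester group and is double-bonded to C8; C4 bears the cyclopropyl group and is double-bonded to C6. C9 is bonded to both C5 and C4, on both sides of the arrow.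

Which bonds have to go? The drawing marks two as breaking, C3-C2 and C9-O1, and none as forming. Both join the bridge to the carbon ring: one is a carbon-carbon bond, the other a carbon-oxygen bond. Who says C2 leaves with both its oxygens? The drawing does: on the right stand carbon dioxide and a benzene ring made of the same six carbons, and O1-C2 rises to a double bond. For distances and heights, the calculation has to speak.

What follows is electronic energy at B3LYP-D3(BJ)/def2-SVP in the gas phase wherever nothing else is named, with each barrier counted from the minimum at the reactant end of the path. Bond orders are Wiberg bond orders in the IAO basis.

Take C3-C2 and C9-O1: how long are they near the start of the stretch in which they change? 5% into the stretch of the path in which the bonds change, the electronic energy at B3LYP-D3(BJ)/def2-SVP in the gas phase stands at 6.0 kcal/mol above the minimum at the reactant end of the path; C3-C2 is 1.59 Å long (bond order 0.85), C9-O1 is 1.61 Å long (0.80).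

And the transition state: where does it lie? The transition state lies at 36% of the stretch of the path in which the bonds change. What do C3-C2 and C9-O1 look like at that point? 36% into the stretch of the path in which the bonds change, the electronic energy at B3LYP-D3(BJ)/def2-SVP in the gas phase stands at 15.9 kcal/mol above the minimum at the reactant end of the path; C3-C2 is 1.78 Å long (bond order 0.62), C9-O1 is 1.91 Å long (0.46).

How high is that climb? It comes out as a barrier in electronic energy above the minimum at the reactant end of the path at B3LYP-D3(BJ)/def2-SVP in the gas phase that comes to 15.9 kcal/mol. Beside it stands a barrier in electronic energy above the minimum at the reactant end of the path at ωB97M-V/def2-TZVP//B3LYP-D3(BJ)/def2-SVP in the gas phase that comes to 20.2 kcal/mol.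

How far have C3-C2 and C9-O1 moved in bond order at the saddle point? The two breaking bonds have made 40% of their change in bond order at the transition state, on average: by that measure (under 40% early, over 60% late) it is central; where it lies on the way, in per cent of the stretch, is another measure. Along the path the bonds change in one stage.

The point at 36% of the stretch of the path in which the bonds change is not the path's end: its energy stands 66.5 kcal/mol above the minimum at the product end of the path. The drawn step carries a reaction energy of -50.6 kcal/mol in electronic energy between the minima at the two ends of the path at B3LYP-D3(BJ)/def2-SVP in the gas phase.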